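What can be read off the drawn structures? In the hydrogen member, `N/[CH:5]=[CH:6]\[C:3](=O)[CH2:1]O`, an amino group sits on C5, C5 is doubly bonded to C6, C6 is bonded to the carbonyl carbon C3, and C3 bears the hydroxymethyl carbon C1. The product is `N[C@@H:5]([CH:6]=[C:3]=O)[CH2:1]O`. The C1-C3 bond breaks and the C1-C5 bond forms, and the reacting atoms make a ring of four atoms at the transition state. In the product C3 is doubly bonded both to its oxygen and to C6, and C5-C6 has dropped to a single bond.

What is changed? In the hydroxy member, `N/[CH:5]=[C:6](/O)[C:3](=O)[CH2:1]O`, C6 bears a hydroxy group where the other member bears hydrogen, and the product is `N[CH:5]([C:6](O)=[C:3]=O)[CH2:1]O`. C6 itself neither gains nor gives up a bond to C1. It stands between C5 and C3, next to both atoms that do.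

What would one expect from that position? The forecaster pictured a polarised transition state in which the developing charge or radical character would gather on the two outer carbons of the three-carbon unit. A hydroxy group on the middle carbon should then do almost nothing for the transition state. The forecaster reasoned that the same group would stabilise the reactant by conjugation with the neighbouring carbonyl group, a mistaken premise, since the hydroxy lone pair donates into the C5-C6 double bond and is only cross-conjugated with the carbonyl. It reasoned that a stabilised reactant under an unchanged summit should mean a greater climb for the hydroxy member, so the hydrogen member was expected to have the advantage by a stated margin.

How high are the two barriers? For all energies, the level is B3LYP-D3/TZVP in the gas phase and the energies are given in electronic energy, unless something else is named; a barrier is counted from the reactant as the data set optimised it on its own. The energies are the RGD1 data set's own, at B3LYP-D3/TZVP; the set assigned each saddle point to its reaction with a trained classifier and reports no path followed from any of them at a DFT level; bond orders and charges are ours, at B3LYP-D3(BJ)/def2-SVP on the data set's geometries. The calculation finds that the barrier in electronic energy at B3LYP-D3/TZVP in the gas phase (above the reactant as the data set optimised it on its own) of the hydroxy member lies 8.5 kcal/mol above that of the hydrogen member. On which member it is: the blind forecast that the hydrogen member would have the lower barrier holds: the barrier in electronic energy at B3LYP-D3/TZVP in the gas phase (above the reactant as the data set optimised it on its own) for the hydroxy member, 78.2 kcal/mol, is higher than that for the hydrogen member, 69.7 kcal/mol. On the size of the gap: the blind forecast of 3.0 kcal/mol for the gap by which the hydrogen member would lie below the other, both barriers taken in electronic energy at B3LYP-D3/TZVP in the gas phase (above the reactant as the data set optimised it on its own), came out 5.5 kcal/mol too small.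

How long are the two changing bonds at each saddle point? The group stands on C6, and both neighbours of C6 take part. In the calculated geometry, C1-C5 at the transition state of the hydrogen member, 2.27 Å, is longer than C1-C3, 2.12 Å. Likewise, C1-C5 at the transition state of the hydroxy member, 2.24 Å, is longer than C1-C3, 2.14 Å.

How do the two saddle points compare, bond by bond? For this, bond orders are Wiberg bond orders in the IAO basis, at B3LYP-D3(BJ)/def2-SVP on the data set's geometries. Set side by side, the two members are about the same in the C1-C5 distance, the C1-C3 distance, the share of its change in bond order that C1-C5 has made and the share of its change in bond order that C1-C3 has made, all at the transition state. On its position, the transition state is central in both members.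

What about the product side? The calculation gives that the reaction energy in electronic energy at B3LYP-D3/TZVP in the gas phase (between the molecules of the two sides, each as the data set optimised it on its own) for the hydroxy member, 27.8 kcal/mol, is higher than that for the hydrogen member, 15.6 kcal/mol.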